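You want the bonds that have to be made and broken, label by label, so what do you read in `O=[C:6]=[CH2:2].COC=[C:9]=[O:5]>>CO/C=[C:9]1\[CH2:2][C:6](=O)[O:5]1`? The step drawn here, read from left to right, is a [2+2] cycloaddition of two ketenes to a 4-alkylidene beta-lactone (the diketene type). Take the two molecules in turn. In `[CH2:2]=[C:6]=O`, C2 is a methylene end with a double bond to C6, and C6 carries a second double bond to an oxygen with no label. And `COC=[C:9]=[O:5]`? It is a ketene too: C9 stands in the middle of its chain, with a double bond to O5 on one side and a double bond on the other to a carbon that bears one hydrogen and a methoxy group. Which bonds must form? There are two, and each joins one molecule to the other. C2-C9 forms, from the methylene end of one ketene to the central carbon of the other. C6-O5 forms, from the central carbon of the methylene-bearing ketene to the oxygen of the methoxy-bearing ketene. And what breaks? As drawn, no bond is lost altogether. C2-C6 drops to a single bond, and C9-O5 drops to a single bond. What is new in the product, `CO/C=[C:9]1\[CH2:2][C:6](=O)[O:5]1`? It has a four-membered ring, whose atoms run C2, C6, O5, C9. C2 now bears its two hydrogens and sits between C6 and C9. C6 bears O5 and keeps its double bond to the unlabelled oxygen. C9 bears O5 and C2 and keeps its double bond, outside the ring, to the carbon with the methoxy group. B3LYP-D3(BJ)/def2-SVP, gas phase, for energies, geometries and harmonic frequencies alike; in this class two molecules meet at the saddle point, and both barriers count from the separated molecules. Added here is the change in zero-point energy, the energy that a molecule's vibrations keep even at absolute zero. In electronic energy 11.5 kcal/mol, with zero-point energy 13.9 kcal/mol: this reaction's correction comes to +2.4 kcal/mol. Four in five of 272 counted reactions of the class show a correction from +0.8 kcal/mol to +1.9 kcal/mol, median +1.3 kcal/mol. Adding 1.3 kcal/mol to the electronic barrier of each of these reactions gave the one with zero-point energy to within 0.6 kcal/mol in at least four cases in five: the margin to keep. Here: 12.8 kcal/mol by the sum, 13.9 kcal/mol by the calculation: 1.1 kcal/mol apart, outside the margin.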